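Notes to self on the methyl shift in `C[C:6](=[O:7])[N:4]([CH3:5])C=O`, going to `[CH3:5][O:7]/[C:6](C)=[N:4]/C=O`. The forecaster thought at once of a methyl group hopping from nitrogen to the neighbouring carbonyl oxygen within one molecule. Read off the drawing: C5 sits on N4, N4 is bonded to C6, and C6 carries O7 as a carbonyl oxygen. In the product C5 sits on O7. So C5-N4 breaks and C5-O7 forms. N4-C6 rises to a double bond. C6-O7 drops to a single bond. The reacting atoms C5, N4, C6 and O7 close a ring of four atoms at the transition state.

The forecaster reasoned that a saturated carbon moving through such a four-membered arrangement would be bound to neither heteroatom in the usual sense. It reasoned that the methyl group would have to give up a good part of its old bond before the new one could pay anything back. The forecaster argued that N4 and O7 stay close to each other through C6, and that both partial bonds to C5 would therefore be long and weak at once. From this a very costly migration was expected, out of thermal reach. The forecaster thought that the formyl group on N4 would make the nitrogen a better partner to leave from, and it thought that this would not alter the basic picture. The forecaster assumed that breaking and making would run close to synchronously between two heteroatoms of like size. Both distances to C5 were expected to be stretched by a like amount, and the saddle point was expected to lie midway between the two ends.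

Now the calculation, geometry to start with. For reference, the optimised structures have a C5-N4 distance of 1.46 Å at the reactant end of the path and a C5-O7 distance of 1.43 Å at the product end of the path. At the saddle point the new contact comes out as a C5-O7 distance of 2.06 Å at the transition state. On that length: the forecast of 2.00 Å for C5-O7 was 0.06 Å too short, which counts as a hit. The old contact to nitrogen shows a C5-N4 distance of 2.18 Å. The forecast of 2.05 Å for C5-N4 was 0.13 Å too short, which counts as a hit.

Next question: how far have the bonds changed at that point? A word on definitions: the bond orders are of Wiberg's kind, in the IAO basis and the charges are IAO charges, at B3LYP-D3(BJ)/def2-SVP. The methyl carbon keeps a bond order of 0.41 for C5-N4 at the transition state and has a bond order of 0.40 for C5-O7. The backbone of the ring shows a bond order of 1.38 for N4-C6 and a bond order of 1.47 for C6-O7. Counted as progress, C5-N4 has covered 59% of the way to its product bond order, and C5-O7 has covered 43% of the way to its product bond order. The calculation also finds that on average the two forming and breaking bonds stand at 51% of their change in bond order. As to where the saddle point lies: the blind forecast that the transition state would be central holds: the saddle point is central.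

Charges, each beside its reactant value. C5 carries -0.29 e on C5 at the reactant end of the path and -0.19 e on C5 at the transition state. N4 carries -0.17 e on N4 at the reactant end of the path and -0.34 e on N4 at the transition state.

Finally the energies. Convention for these notes: unless something else is named, an energy here is an electronic energy at ωB97M-V/def2-TZVP on geometries from B3LYP-D3(BJ)/def2-SVP in the gas phase, and a barrier is counted from the minimum at the reactant end of the path. Across the whole step I get a reaction energy in electronic energy between the minima at the two ends of the path at ωB97M-V/def2-TZVP//B3LYP-D3(BJ)/def2-SVP in the gas phase that comes to 20.1 kcal/mol. How high is the climb, and how does it depend on the functional? Two other levels give a 73.3 kcal/mol barrier in electronic energy above the minimum at the reactant end of the path at B3LYP-D3(BJ)/def2-SVP in the gas phase and a 78.7 kcal/mol barrier in electronic energy above the minimum at the reactant end of the path at M06-2X/def2-TZVP//B3LYP-D3(BJ)/def2-SVP in the gas phase. The reference value is a 74.7 kcal/mol barrier in electronic energy above the minimum at the reactant end of the path at ωB97M-V/def2-TZVP//B3LYP-D3(BJ)/def2-SVP in the gas phase. Against that number, the blind forecast of 62.0 kcal/mol for the barrier in electronic energy above the minimum at the reactant end of the path at ωB97M-V/def2-TZVP//B3LYP-D3(BJ)/def2-SVP in the gas phase was 12.7 kcal/mol too low.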